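The step as drawn is `[H]/N=[CH:8]/[C:1](C)=[CH:5]/C>>C[CH2:5][C:1](C)=[C:8]=N`. What changes in this step is this: a carbon-hydrogen bond forms, a carbon-hydrogen bond breaks, a carbon-carbon single bond becomes a double bond and a carbon-carbon double bond becomes a single bond; the class of this step holds steps that start from one molecule, taken from a public data set and computed anew, that share one pattern of such changes with it. In the steps of one class the same bonds change and the same ones share an atom; the members have at most 8 non-hydrogen atoms. The bond to be made is C5-H8 and the bond to be broken is C8-H8: the hydrogen H8 leaves C8 and ends on C5. These two carbons are not neighbours; both are bonded to C1, which stands between them. The reactant is an open chain of four carbons, C8, C1, C5 and a methyl carbon, with a second methyl group on C1. C8 is the imine carbon at one end of the chain: it bears H8 and is doubly bonded to a nitrogen that carries one hydrogen. C1 is singly bonded to C8 and doubly bonded to C5, and C5 bears one hydrogen beside its methyl group. At the saddle point the reacting atoms C1, C5, H8 and C8 form a ring of four atoms. C1-C8 rises to a double bond and C1-C5 drops to a single bond. What is new in the product is a cumulated unit of C1, C8 and nitrogen, with C8 doubly bonded on both sides, and an ethyl group on C1, whose methylene carbon C5 now bears the former H8 and one further hydrogen. Measured from the minimum at the reactant end of the path, the two barriers share one level, B3LYP-D3(BJ)/def2-SVP in the gas phase, which also gave geometries and harmonic frequencies; in this class one molecule passes through the saddle point. The zero-point energy is the vibrational energy left at absolute zero; the saddle point's share less the starting point's is added to the electronic barrier. A correction of -4.5 kcal/mol leads from this step's barrier of 75.0 kcal/mol in electronic energy to 70.5 kcal/mol with zero-point energy. In the 194 steps counted for this class the median correction is -4.1 kcal/mol, four in five from -4.6 kcal/mol to -3.4 kcal/mol; this step's correction lies inside that range. Taking 4.1 kcal/mol off the electronic barrier of each of these steps gave the one with zero-point energy to within 0.7 kcal/mol in at least four cases in five: the margin to keep. Applied here the rule yields 70.9 kcal/mol, the calculation 70.5 kcal/mol; that leaves 0.4 kcal/mol, which is inside the margin.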